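`COC(=O)[c:3]1c(=O)o[cH:4][cH:7][cH:2]1.C=CC[CH:1]=[CH2:6]`

Which bonds have to be made and which broken between C1, C3, C4 and C6 in `COC(=O)[c:3]1c(=O)o[cH:4][cH:7][cH:2]1.C=CC[CH:1]=[CH2:6]>>C=CC[C@@H:1]1[C@@:3]2(C(=O)OC)C(=O)O[C@H:4]([CH:7]=[CH:2]2)[CH2:6]1`? C3-C1 forms and C4-C6 forms, and no bond breaks in the drawing. The step drawn here, read from left to right, is a Diels-Alder reaction of a 2-pyrone with an alkene.

What else has to change before the drawn product exists? C3-C2 drops to a single bond, C7-C4 drops to a single bond, C2-C7 rises to a double bond and C1-C6 drops to a single bond. C3 carries the ester group, and C4 carries the ring oxygen. C1 carries the side chain with the untouched terminal alkene, and C6 is a methylene end. In the product, C1, C6, C4, C7, C2 and C3 make up a six-membered carbon ring, bridged by the carbonyl carbon and the ring oxygen.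

A sceptic asks where the structures came from. The saddle point and the minima on both sides were optimised at B3LYP-D3(BJ)/def2-SVP in the gas phase, and every other level is a single point on those geometries. How high is the barrier, then, and how far does its number differ from level to level? Unless something else is named, an energy here is an electronic energy at B3LYP-D3(BJ)/def2-SVP in the gas phase, and a barrier is counted from the separated molecules.

The starting figure is a barrier in electronic energy above the separated molecules at B3LYP-D3(BJ)/def2-SVP in the gas phase that comes to 12.6 kcal/mol. What does this basis set give once the dispersion term is taken away? On those geometries the calculation yields a barrier in electronic energy above the separated molecules at B3LYP/def2-SVP//B3LYP-D3(BJ)/def2-SVP in the gas phase that comes to 26.4 kcal/mol. And on the other basis set? There the calculation has a barrier in electronic energy above the separated molecules at B3LYP/6-31G(d)//B3LYP-D3(BJ)/def2-SVP in the gas phase that comes to 26.4 kcal/mol. Put the dispersion term back on that basis set, and the result is a barrier in electronic energy above the separated molecules at B3LYP-D3(BJ)/6-31G(d)//B3LYP-D3(BJ)/def2-SVP in the gas phase that comes to 12.7 kcal/mol. What of a different functional on the original basis set? On the same geometries it yields a barrier in electronic energy above the separated molecules at PBE0-D3(BJ)/def2-SVP//B3LYP-D3(BJ)/def2-SVP in the gas phase that comes to 10.2 kcal/mol. A last level changes functional and basis set at once, and it gives a barrier in electronic energy above the separated molecules at ωB97X-D/def2-TZVP//B3LYP-D3(BJ)/def2-SVP in the gas phase that comes to 19.7 kcal/mol.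

What does the whole step come to, from the two separate molecules to the product? The calculation starts from a -28.5 kcal/mol reaction energy in electronic energy between the separate, relaxed molecules of the two sides at B3LYP-D3(BJ)/def2-SVP in the gas phase. The two levels free of the dispersion term give a -15.6 kcal/mol reaction energy in electronic energy between the separate, relaxed molecules of the two sides at B3LYP/def2-SVP//B3LYP-D3(BJ)/def2-SVP in the gas phase and a -15.3 kcal/mol reaction energy in electronic energy between the separate, relaxed molecules of the two sides at B3LYP/6-31G(d)//B3LYP-D3(BJ)/def2-SVP in the gas phase. Next stands a -28.2 kcal/mol reaction energy in electronic energy between the separate, relaxed molecules of the two sides at B3LYP-D3(BJ)/6-31G(d)//B3LYP-D3(BJ)/def2-SVP in the gas phase. Then come a -38.4 kcal/mol reaction energy in electronic energy between the separate, relaxed molecules of the two sides at PBE0-D3(BJ)/def2-SVP//B3LYP-D3(BJ)/def2-SVP in the gas phase and a -29.3 kcal/mol reaction energy in electronic energy between the separate, relaxed molecules of the two sides at ωB97X-D/def2-TZVP//B3LYP-D3(BJ)/def2-SVP in the gas phase.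

How far does each barrier stand from the one at the geometry's own level? The dispersion term can be taken alone: at B3LYP-D3(BJ)/def2-SVP, in electronic energy, the D3(BJ) dispersion term lowers the barrier, counted from the separated molecules, by 13.8 kcal/mol. Now level by level, going from B3LYP-D3(BJ)/def2-SVP to B3LYP/6-31G(d)//B3LYP-D3(BJ)/def2-SVP, in electronic energy in the gas phase, raises the barrier, counted from the separated molecules, by 13.8 kcal/mol. Next, going from B3LYP-D3(BJ)/def2-SVP to B3LYP-D3(BJ)/6-31G(d)//B3LYP-D3(BJ)/def2-SVP, in electronic energy in the gas phase, moves the barrier, counted from the separated molecules, by 0.0 kcal/mol, which counts as about the same. For the change of functional, going from B3LYP-D3(BJ)/def2-SVP to PBE0-D3(BJ)/def2-SVP//B3LYP-D3(BJ)/def2-SVP, in electronic energy in the gas phase, lowers the barrier, counted from the separated molecules, by 2.5 kcal/mol. Finally, going from B3LYP-D3(BJ)/def2-SVP to ωB97X-D/def2-TZVP//B3LYP-D3(BJ)/def2-SVP, in electronic energy in the gas phase, raises the barrier, counted from the separated molecules, by 7.1 kcal/mol.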